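`CC(=O)/[CH:2]=[N+:1](\C)[CH2-:5].CO[CH:3]=[CH2:9]>>CO[C@H:3]1[CH2:5][N:1](C)[C@H:2](C(C)=O)[CH2:9]1`

`CC(=O)/[CH:2]=[N+:1](\C)[CH2-:5].C[CH:3]=[CH2:9]>>CC(=O)[C@H:2]1[N:1](C)[CH2:5][C@H:3](C)[CH2:9]1`

The two reactions shown share their class: either one, taken from left to right as drawn, is a 1,3-dipolar cycloaddition of an azomethine ylide to an alkene.

Both the methoxy member and the methyl member start from one and the same azomethine ylide, in which C2 carries the acetyl group and a double bond to N1, N1 carries a methyl group and the positive charge, and C5 is a methylene end with the negative charge. The other molecule on each left-hand side is an alkene with the double bond C9-C3, where C9 is a methylene end. Each right-hand side is a single uncharged molecule, a five-membered ring of N1, C2, C9, C3 and C5. Two bonds are new there: C2-C9 and C5-C3. C9-C3 drops to a single bond. The double bond between C2 and N1 is a single bond on the right-hand side, and the two formal charges are gone. The one changed group stands on C3: a methoxy group, joined through its oxygen, in the methoxy member, and a methyl group in the methyl member. On the left-hand side it sits on an alkene carbon whose bonds change; on the right-hand side it sits on that same atom, now a ring carbon bonded to both C5 and C9.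

Two reaction energies within 1.0 kcal/mol of each other are too close to call; otherwise the more negative one is named as the lower; both reaction energies are defined alike: the difference between the separate, relaxed molecules of the two sides, with the left-hand side subtracted; the reaction energies compared are electronic ones, for the gas phase; structures are not part of the comparison: reactants and products are those optimised at B3LYP-D3(BJ)/def2-SVP for both levels.

The methoxy member has a reaction energy of -40.7 kcal/mol at B3LYP/def2-SVP, the methyl member one of -46.1 kcal/mol: the methyl member is lower in reaction energy by 5.4 kcal/mol.

The reaction energies at B3LYP-D3(BJ)/def2-SVP are -48.0 kcal/mol (the methoxy member) and -53.5 kcal/mol (the methyl member): the methyl member is lower in reaction energy by 5.5 kcal/mol.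

On paper, the methyl member's reaction forwards and the methoxy member's backwards add up to an exchange, whose energy is the methyl member's reaction energy less the methoxy member's.

From B3LYP/def2-SVP to B3LYP-D3(BJ)/def2-SVP, -7.3 kcal/mol is the shift of the methoxy member's reaction energy and -7.4 kcal/mol that of the methyl member's: the difference goes from -5.4 kcal/mol to -5.5 kcal/mol, a change of 0.1 kcal/mol.

In this class, where 381 pairs of 354 reactions are counted, 0.7 kcal/mol is the median size of a difference's change, 7.8 kcal/mol that of a reaction energy's shift; in eight pairs out of ten the change is 1.3 kcal/mol or less; a lower member is named at B3LYP/def2-SVP in 302 pairs; at B3LYP-D3(BJ)/def2-SVP that member stays lower in 269, gives way in 2, and the call is too close in 31; that count includes this pair.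

Given a further pair from this class, the difference at B3LYP-D3(BJ)/def2-SVP can be put equal to the one at B3LYP/def2-SVP, a rule that is off by 1.3 kcal/mol or less eight times out of ten; in 269 of the 302 ranked pairs the lower member stays the same; one reaction energy alone shifts by 7.8 kcal/mol in the median, at least double the 0.7 kcal/mol of a difference; agreement between the two settings is counted; the accuracy of either level is a separate matter.

This pair: a change of 0.1 kcal/mol in the difference, within the 1.3 kcal/mol that covers eight pairs in ten; and the methyl member keeps the lower reaction energy from B3LYP/def2-SVP to B3LYP-D3(BJ)/def2-SVP.

How often such an estimate holds was counted on some computed cases of the class; for further cases it may hold less often.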